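The five-membered ring of `CCC(=O)c1ccccc1[C:3]1=[CH:4][C:5](=[O:8])[C:6](=[O:10])[O:7]1` is built from C3, C4, C5, C6 and O7. C3 carries a benzene ring, and the neighbouring carbon of that benzene ring bears a propanoyl group. C4 carries a single hydrogen. C5 and C6 sit side by side, each with a carbonyl oxygen, O8 on C5 and O10 on C6. O7 links C6 back to C3.

The step as drawn is `CCC(=O)c1ccccc1[C:3]1=[CH:4][C:5](=[O:8])[C:6](=[O:10])[O:7]1>>CCC(=O)c1ccccc1[C:3]([CH:4]=[C:5]=[O:8])=[O:7].[C-:6]#[O+:10]`. The step drawn here, read from left to right, is a loss of carbon monoxide from a furan-2,3-dione to an alpha-oxoketene.

Two bonds break, O7-C6 and C6-C5, and C6 departs with O10. In the open chain, O7-C3 rises to a double bond, C4-C3 drops to a single bond and C5-C4 rises to a double bond, while in the departing carbon monoxide C6-O10 rises to a triple bond.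

What should happen along the way? From the structures one would expect O7-C6 to stretch first. The forecaster reasoned that C3 and O7 should assist the loosening of this ester-type bond. It reasoned that C6-C5 should break only once the ketene framework could accept the electrons. The forecaster concluded that the path would run in two stages through one transition state. The forecaster judged that the ring should open substantially before carbon monoxide left, and it expected a central transition state. The forecaster assumed that moderate heating should suffice, and it guessed a barrier to match.

Now the path itself. Unless something else is named, an energy here is an electronic energy at B3LYP-D3(BJ)/def2-SVP in the gas phase, and a barrier is counted from the minimum at the reactant end of the path. By bond order is meant the Wiberg bond order in the IAO basis, by charge the IAO charge. The bonds to watch on the climb are O7-C6 and C6-C5: at 26% of the stretch of the path in which the bonds change the electronic energy at B3LYP-D3(BJ)/def2-SVP in the gas phase is 21.5 kcal/mol above the minimum at the reactant end of the path, with O7-C6 at 1.82 Å (bond order 0.49), C6-C5 at 1.78 Å (0.67).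

In what sequence do the two breaking bonds go? The blind forecast that O7-C6 would change before C6-C5 along the path holds: along the path C6-C5 lags behind O7-C6. O7-C6 is half changed at 26% of the stretch of the path in which the bonds change, and C6-C5 is half changed at 43% of that stretch.

Where does the transition state lie? The transition state comes at 48% of that stretch. The atoms to read there are O7, C6 and C5: at 48% of the stretch of the path in which the bonds change the electronic energy at B3LYP-D3(BJ)/def2-SVP in the gas phase is 27.5 kcal/mol above the minimum at the reactant end of the path, with O7-C6 at 2.06 Å (bond order 0.25), C6-C5 at 2.06 Å (0.37). At the transition state, O7-C6 is further along than C6-C5. The blind forecast that the transition state would be central does not hold: the two breaking bonds have made 66% of their change in bond order at the transition state, on average: by that measure (under 40% early, over 60% late) it is late; where it lies on the way, in per cent of the stretch, is another measure.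

How high is this saddle point? The climb comes out as a barrier of 27.3 kcal/mol in electronic energy above the minimum at the reactant end of the path at ωB97M-V/def2-TZVP//B3LYP-D3(BJ)/def2-SVP in the gas phase. Beside it stands a barrier of 27.5 kcal/mol in electronic energy above the minimum at the reactant end of the path at B3LYP-D3(BJ)/def2-SVP in the gas phase. The blind forecast of 30.0 kcal/mol for the barrier in electronic energy above the minimum at the reactant end of the path at B3LYP-D3(BJ)/def2-SVP in the gas phase was 2.5 kcal/mol too high.

How many stages does the path run in? The blind forecast that the path would run in two stages does not hold: the path runs in one stage.

Beyond the saddle point, the atoms to watch are again O7, C6 and C5: at 97% of the stretch of the path in which the bonds change the electronic energy at B3LYP-D3(BJ)/def2-SVP in the gas phase is 22.3 kcal/mol above the minimum at the reactant end of the path, with O7-C6 at 2.47 Å (bond order 0.07), C6-C5 at 2.70 Å (0.05).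

The point at 97% of that stretch is not the path's end: its energy stands 5.3 kcal/mol above the minimum at the product end of the path. The calculation gives a reaction energy of 17.0 kcal/mol in electronic energy between the minima at the two ends of the path at B3LYP-D3(BJ)/def2-SVP in the gas phase.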